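The bonds to be made and broken can be read from the drawn step `CC(C)C[C:6](=O)[O:5]/[C:1](C)=[N:8]/C>>CC(C)C[C:6](=O)[N:8](C)[C:1](C)=[O:5]`: N8-C6 forms and O5-C6 breaks. The step drawn here, read from left to right, is a Mumm rearrangement. The reactant, `C/[N:8]=[C:1](\C)[O:5][C:6](=O)CC(C)C`, is a single open-chain molecule in which O5 is singly bonded to two carbons, C1 and C6. C6 is a carbonyl carbon that carries an isobutyl group. C1 carries a methyl group and is joined by a double bond to N8, and N8 bears a methyl group of its own and has no hydrogen. The product, `C[C:1](=[O:5])[N:8](C)[C:6](=O)CC(C)C`, is an imide and an isomer of the reactant. Its nitrogen, N8, is singly bonded to three carbons: the methyl carbon, C1 and C6. In the product, C6 has N8 where the reactant has O5, beside the isobutyl group and the carbonyl oxygen. Between C1 and its two heteroatom neighbours, the drawing exchanges the bond types: C1-N8 drops to a single bond and C1-O5 rises to a double bond. O5 is the carbonyl oxygen of C1 in the product, and it has no bond to C6. The two carbonyl carbons of the product are both attached to N8.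
One set of geometries, optimised at B3LYP-D3(BJ)/def2-SVP, serves both levels; the energies are electronic, in the gas phase; reaction energies are differences between the reactant and the product, each at its lowest located minimum. At B3LYP-D3(BJ)/def2-SVP this step's reaction energy is -18.5 kcal/mol; at ωB97M-V/def2-TZVP it is -15.9 kcal/mol; the shift is +2.6 kcal/mol. In this class, with 147 steps counted, the same change of level shifts the reaction energy by +2.3 kcal/mol in the median, by +1.5 kcal/mol to +3.1 kcal/mol in eight of ten; among those counted, this step lies inside that span. For a further step of this class, the reaction energy at ωB97M-V/def2-TZVP is estimated as the one at B3LYP-D3(BJ)/def2-SVP plus 2.3 kcal/mol; 0.8 kcal/mol is the margin, that span's farthest reach from its median; that margin is on the change of level alone. Applied to this step, the rule turns -18.5 kcal/mol into -16.2 kcal/mol (plus 2.3 kcal/mol); the calculation at ωB97M-V/def2-TZVP has -15.9 kcal/mol; the difference, 0.3 kcal/mol, is inside the margin.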